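The two ylides `[CH2-:9]/[N+:6](C)=[CH:5]\[C:7](C)=[O:2]` and `[CH2-:9]/[N+:6](C)=[CH:5]\C(C)C` differ in one group, and it sits on C5. The acetyl member carries an acetyl group there; the isopropyl member carries an isopropyl group. Both add across the triple bond of `C#CCl`, drawn for the acetyl member as `C/[N+:6]([CH2-:9])=[CH:5]/[C:7](C)=[O:2].Cl[C:4]#[CH:10]>>C[N:6]1[CH2:9][CH:10]=[C:4](Cl)[C@@H:5]1[C:7](C)=[O:2]`. C5-C4 and C9-C10 form, with C5 and C9 as the ends of the ylide and C4 and C10 as the alkyne carbons, so the varied group stands on an atom that gains a bond.

The forecaster reasoned that the acetyl group would delocalize the negative charge of the ylide, and that this stabilized dipole would be less reactive. It expected part of that delocalization to be given up at C5 on the way to the transition state. An isopropyl group was thought to donate weakly and to have no delocalization to give up. The forecaster judged that any penalty from its branching next to the new bond would be small. The forecaster concluded that the isopropyl member would have the lower barrier, and it guessed a definite gap between the two.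

Unless something else is named, barriers are counted from the separated molecules and given in electronic energy, in the gas phase, at ωB97M-V/def2-TZVP//B3LYP-D3(BJ)/def2-SVP. The blind forecast that the isopropyl member would have the lower barrier holds: the barrier in electronic energy above the separated molecules at ωB97M-V/def2-TZVP//B3LYP-D3(BJ)/def2-SVP in the gas phase for the isopropyl member, -0.2 kcal/mol, is lower than that for the acetyl member, 5.7 kcal/mol. On the size of the difference, the blind forecast of 3.0 kcal/mol for the gap by which the isopropyl member would lie below the other, both barriers taken in electronic energy above the separated molecules at ωB97M-V/def2-TZVP//B3LYP-D3(BJ)/def2-SVP in the gas phase, came out 2.9 kcal/mol too small. Read from the acetyl member to the isopropyl member, the barrier in electronic energy above the separated molecules at ωB97M-V/def2-TZVP//B3LYP-D3(BJ)/def2-SVP in the gas phase of the isopropyl member lies 5.9 kcal/mol below that of the acetyl member.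

For the transition states, charges are IAO charges and bond orders are Wiberg bond orders in the IAO basis, at B3LYP-D3(BJ)/def2-SVP. The new bond at the substituted carbon is the place to begin: C5-C4 at the transition state of the isopropyl member, 2.56 Å, is longer than that bond at the transition state of the acetyl member, 2.51 Å. The bond at the other ylide carbon is C9-C10, and C9-C10 at the transition state of the isopropyl member, 2.66 Å, is longer than that bond at the transition state of the acetyl member, 2.42 Å. In the acetyl member, C9-C10 at the transition state of the acetyl member, 2.42 Å, is shorter than C5-C4, 2.51 Å; C9-C10 and C5-C4 are about equally far along at the transition state of the acetyl member. In the isopropyl member, C5-C4 at the transition state of the isopropyl member, 2.56 Å, is shorter than C9-C10, 2.66 Å; C5-C4 and C9-C10 are about equally far along at the transition state of the isopropyl member. The transition state is early in both members. At the ylide carbons, the charge on C5 at the transition state of the isopropyl member, -0.14 e, is more positive than that at the transition state of the acetyl member, -0.20 e, and the charge on C9 at the transition state of the acetyl member, -0.21 e, is more positive than that at the transition state of the isopropyl member, -0.33 e. At the alkyne carbons, the two members are about the same in the charge on C4 and the charge on C10, all at the transition state. The products close the comparison: the reaction energy in electronic energy between the separate, relaxed molecules of the two sides at ωB97M-V/def2-TZVP//B3LYP-D3(BJ)/def2-SVP in the gas phase for the acetyl member, -76.2 kcal/mol, is higher than that for the isopropyl member, -94.6 kcal/mol.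

Does the C9-C10 distance at the transition state go along with the barrier in this pair?

In this pair the lower barrier in electronic energy above the separated molecules at ωB97M-V/def2-TZVP//B3LYP-D3(BJ)/def2-SVP in the gas phase goes with the longer C9-C10 distance at the transition state.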